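The question is how high the barrier of the step `COC(=O)C[N+:6](=[CH2:4])[O-:2].Fc1cccc([C:8]#[CH:5])c1>>COC(=O)C[N:6]1[CH2:4][CH:5]=[C:8](c2cccc(F)c2)[O:2]1` stands and what its transition state looks like.

The forecaster could see the structures, the bonds that were to change, the level and the medium; it saw no number of the calculation. As drawn, from left to right, this step is a 1,3-dipolar cycloaddition of a nitrone to an alkyne. Partner A is `[CH2:4]=[N+:6]([O-:2])CC(=O)OC`, which bears O2, C4 and N6, and partner B is `[CH:5]#[C:8]c1cccc(F)c1`, which bears C5 and C8.

The drawing can be read before any energy is asked for. C4 carries two hydrogens and is double-bonded to N6, which bears the formal positive charge, while O2 bears the formal negative charge. N6 also carries the side chain that ends in the ester group. C5 is the terminal alkyne carbon and keeps its hydrogen, and C8 bears the fluorophenyl ring. Two bonds form, C4-C5 and O2-C8. C4-N6 drops to a single bond, and C5-C8 goes from triple to double. A five-membered ring closes through O2, N6, C4, C5 and C8.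

The forecaster reasoned that alkynes were stiffer and less polarisable than alkenes, and it expected a barrier somewhat above that of a comparable alkene addition. It also expected the ester group to raise the barrier a little. For the geometry, the forecaster mistook C4 for the most nucleophilic end of the dipole, which in a nitrone is the oxygen, and argued that the alkyne's larger coefficient sat on C5. It reasoned that developing positive or radical character at C8 would be delocalised into the fluorophenyl ring. The forecaster concluded that C4-C5 would be the shorter forming bond and that O2-C8 would be noticeably longer. The forecaster reasoned that two pi bonds were traded for two sigma bonds, and it expected a central transition state with both forming bonds still long.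

Now the calculation. Energies are given in electronic energy at ωB97M-V/def2-TZVP//B3LYP-D3(BJ)/def2-SVP in the gas phase and a barrier is counted from the complex of the two partners, unless something else is named. Across the whole step, the calculation places a reaction energy of -49.9 kcal/mol at ωB97M-V/def2-TZVP//B3LYP-D3(BJ)/def2-SVP in the gas phase, in electronic energy, between the minima at the two ends of the path.

The cost of reaching the saddle point splits into the distortion of each partner and the interaction between them. The 12.2 kcal/mol of electronic energy to distort partner A, the 9.7 kcal/mol of electronic energy to distort partner B and the electronic interaction energy of -19.0 kcal/mol between them add up to the barrier of 2.9 kcal/mol in electronic energy above the separated molecules at B3LYP-D3(BJ)/def2-SVP in the gas phase. Beside it stands a barrier of 12.5 kcal/mol at B3LYP-D3(BJ)/def2-SVP in the gas phase, in electronic energy, above the complex of the two partners. Keep basis-set superposition in mind: with a double-zeta basis, partners that sit close use each other's basis functions, so the complex and the saddle point both come out a few kcal/mol too low relative to the separated molecules. The barrier, counted from the separated molecules, rises by 2.0 kcal/mol on the way from the gas phase into the SMD (solvation model based on density) continuum model of toluene, at B3LYP-D3(BJ)/def2-SVP, in electronic energy. The barrier, counted from the separated molecules, rises by 3.3 kcal/mol on the way from the gas phase into the SMD (solvation model based on density) continuum model of acetonitrile, at B3LYP-D3(BJ)/def2-SVP, in electronic energy.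

The height of the barrier comes next. The answer to the first half of the question is a barrier of 15.4 kcal/mol at ωB97M-V/def2-TZVP//B3LYP-D3(BJ)/def2-SVP in the gas phase, in electronic energy, above the complex of the two partners. The blind forecast of 18.5 kcal/mol for the barrier in electronic energy above the complex of the two partners at ωB97M-V/def2-TZVP//B3LYP-D3(BJ)/def2-SVP in the gas phase was 3.1 kcal/mol too high.

Then the geometry of the saddle point, beginning with the bond to the terminal carbon. The optimised structure has C4-C5 at 2.16 Å at the transition state. The forecast of 2.20 Å for C4-C5 was 0.04 Å too long, which counts as a hit. The bond to the oxygen stands in the same structure, with O2-C8 at 2.27 Å. The forecast of 2.45 Å for O2-C8 was 0.18 Å too long. The finished ring carries C4-C5 at 1.51 Å at the product end of the path and O2-C8 at 1.38 Å.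

The last matter is the look of the transition state. By bond order is meant the Wiberg bond order in the IAO basis, by charge the IAO charge, at B3LYP-D3(BJ)/def2-SVP. The two new bonds show a C4-C5 bond order of 0.35 at the transition state and an O2-C8 bond order of 0.24. The bonds already in place show a C4-N6 bond order of 1.39, a C5-C8 bond order of 2.47 and an N6-O2 bond order of 1.25. Measured against the whole path, C4-C5 has made 34% of its change in bond order, and O2-C8 has made 23% of its change in bond order. On average the two forming bonds stand at 29% of their change in bond order. The calculation adds a synchronicity of 0.80 at the transition state. Along the path the bonds change in one stage. Along the path C4-C5 changes before O2-C8. The blind forecast that the transition state would be central does not hold: this is an early transition state.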